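Look first at what is drawn. `[CH:1]#[N+:3][NH-:9]` is a row of three atoms: C1 at one end carrying one hydrogen, N3 in the middle with the formal plus charge, and N9 at the other end with a hydrogen and the formal minus charge. Its partner `C/[CH:7]=[CH:6]/CO` is an alkene with one substituent on each carbon of the double bond: C7 bears a methyl group and C6 bears a hydroxymethyl group. Each of these two carbons also carries one hydrogen.

What does that leave open? Both ends of the three-atom unit can bond, and both alkene carbons can accept them, so there are two ways to join the molecules. On path 1, C1-C7 forms and N9-C6 forms. On path 2 the partners swap: C1-C6 forms and N9-C7 forms. Written out with labels, path 1 is `[CH:1]#[N+:3][NH-:9].C/[CH:7]=[CH:6]/CO>>C[C@H:7]1[CH:1]=[N:3][NH:9][C@@H:6]1CO` and path 2 is `[CH:1]#[N+:3][NH-:9].C/[CH:7]=[CH:6]/CO>>C[C@@H:7]1[NH:9][N:3]=[CH:1][C@H:6]1CO`. On either path two new bonds form, C6-C7 drops to a single bond, and C1-N3 drops from a triple to a double bond. Each product is a five-membered ring holding C1, N3, N9, C6 and C7. In `C[C@H:7]1[CH:1]=[N:3][NH:9][C@@H:6]1CO` the ring atom N9 sits next to the carbon with the hydroxymethyl group, and in `C[C@@H]1NN=C[C@H]1CO` it sits next to the carbon with the methyl group.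

Which path would you bet on from the drawing alone? The forecaster reasoned that the reaction would run mainly through the occupied orbital of the three-atom unit. It reasoned that this orbital would have its largest coefficient on C1. The forecaster thought that C1 would seek the alkene carbon with the lesser electron density. It argued that a methyl group would be a better donor than a hydroxymethyl group. The forecaster reasoned that the methyl group would polarize the double bond and make C6 the preferred partner for C1, but it probably had the polarization backwards: a donor on C7 tends to give C6 the greater electron density, not the lesser. The forecaster expected that path 2 would have the lower barrier.

Now the energies. Unless something else is named, an energy here is an electronic energy at ωB97M-V/def2-TZVP on geometries from B3LYP-D3(BJ)/def2-SVP in the gas phase, and a barrier is counted from the separated molecules. The blind forecast that path 2 would have the lower barrier does not hold: the barrier in electronic energy above the separated molecules at ωB97M-V/def2-TZVP//B3LYP-D3(BJ)/def2-SVP in the gas phase on path 2, 8.4 kcal/mol, and that on path 1, 8.9 kcal/mol, are about the same. Set the two barriers side by side, and the barrier in electronic energy above the separated molecules at ωB97M-V/def2-TZVP//B3LYP-D3(BJ)/def2-SVP in the gas phase of path 1 and that of path 2 lie 0.5 kcal/mol apart, which counts as about the same. On the choice of path, path 2 and path 1 lie too close to name a winner.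

What do the two transition states look like, then? In each, the reacting atoms form a ring of five atoms. To follow the bonds you need a yardstick. By bond order is meant the Wiberg bond order in the IAO basis, by charge the IAO charge, at B3LYP-D3(BJ)/def2-SVP. Where on the way from reactants to product does each saddle point lie? The transition state is early in both paths. Compare the two structures as wholes, and the two paths are about the same in the mean share of their change in bond order that the two forming bonds have made and the charge on C1, all at the transition state.

So turn to what differs. How evenly do the two forming bonds share the work? Take path 1 first: at the transition state of path 1, C1-C7 and N9-C6 are about equally far along. The synchronicity puts both paths on one scale, and the synchronicity at the transition state of path 1, 0.95, is larger than that at the transition state of path 2, 0.82.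

Now the charges on the atoms that meet each other. Start with the nitrogen end of the three-atom unit, where the formal minus charge was drawn. There, the charge on N9 at the transition state of path 2, -0.40 e, is more negative than that at the transition state of path 1, -0.35 e. The alkene carbons come next, with C7 with a charge of -0.13 e at the transition state of path 1 and C6 with a charge of -0.17 e. Their counterparts are C6 with a charge of -0.17 e at the transition state of path 2 and C7 with a charge of -0.09 e.

And the two five-membered rings at the end of each path? The reaction energy in electronic energy between the separate, relaxed molecules of the two sides at ωB97M-V/def2-TZVP//B3LYP-D3(BJ)/def2-SVP in the gas phase on path 1, -71.1 kcal/mol, is lower than that on path 2, -68.9 kcal/mol. Last comes the method that supplied the geometries: the barrier in electronic energy above the separated molecules at B3LYP-D3(BJ)/def2-SVP in the gas phase on path 2, 4.0 kcal/mol, and that on path 1, 4.9 kcal/mol, are about the same.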